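`Fc1c(F)c(F)c([N:6]=[N+:4]=[N-:7])c(F)c1F.C1C[CH:8]=[CH:1]O1`

Two new bonds, N6-C8 and N7-C1, form in `Fc1c(F)c(F)c([N:6]=[N+:4]=[N-:7])c(F)c1F.C1C[CH:8]=[CH:1]O1>>Fc1c(F)c(F)c([N:6]2[N:4]=[N:7][C@@H:1]3OCC[C@H:8]23)c(F)c1F`. On the same drawing, C8-C1 drops to a single bond, and N6-N4 drops to a single bond. As drawn, from left to right, this step is a 1,3-dipolar cycloaddition of an azide to an alkene. Partner A is `[N-:7]=[N+:4]=[N:6]c1c(F)c(F)c(F)c(F)c1F`, which bears N4, N6 and N7, and partner B is `[CH:8]1=[CH:1]OCC1`, which bears C1 and C8.

Now the groups on the reacting atoms. N6 carries a benzene ring with five fluorine atoms, and N4 sits between N6 and N7. On partner B, C1 carries the ring oxygen and C8 carries a methylene group of the same ring. The product has a new ring of five atoms, fused to the ring of partner B.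

The drawing leaves several things open. How far have the two new bonds come at the transition state? Which partner gives electrons? What does it cost to bend each partner into shape? How high is the barrier, and where does the step end?

At the transition state the reacting atoms form a ring of five atoms, and the optimised structure has N6-C8 at 2.18 Å and N7-C1 at 2.15 Å at the transition state. For comparison, the finished product has N6-C8 measuring 1.46 Å at the product end of the path and N7-C1 measuring 1.49 Å.

Bond orders give a way to judge progress. Charges are IAO charges and bond orders are Wiberg bond orders in the IAO basis, at B3LYP-D3(BJ)/def2-SVP. On that measure, N6-C8 has made 31% of its change in bond order at the transition state, and N7-C1 has made 35% of its change in bond order. The three bonds already present in the partners stand at a C8-C1 bond order of 1.45, an N6-N4 bond order of 1.33 and an N7-N4 bond order of 2.10. This is an early transition state, and the path runs in one stage.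

Which way does charge move between the two molecules? Partner B has given up 0.16 e of charge at the transition state, and partner A has taken up 0.16 e of charge at the transition state. Within partner B, C8 starts with -0.26 e on C8 at the reactant end of the path and then carries -0.15 e on C8 at the transition state. In the frontier orbitals of the pair, the gap from the HOMO of partner B to the LUMO of partner A at B3LYP-D3(BJ)/def2-SVP, 4.0 eV, is smaller than the gap from the HOMO of partner A to the LUMO of partner B at B3LYP-D3(BJ)/def2-SVP, 7.7 eV.

That leaves the energies. Energies are given in electronic energy at ωB97M-V/def2-TZVP//B3LYP-D3(BJ)/def2-SVP in the gas phase and a barrier is counted from the complex of the two partners, unless something else is named. For the climb to the transition state, the calculation gives a 23.8 kcal/mol barrier at ωB97M-V/def2-TZVP//B3LYP-D3(BJ)/def2-SVP in the gas phase, in electronic energy, above the complex of the two partners.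

What does the bending cost each partner? The electronic distortion energy of partner B at B3LYP-D3(BJ)/def2-SVP in the gas phase, 6.6 kcal/mol, is smaller than that of partner A, 23.7 kcal/mol. Once the attraction between the bent partners comes in, the 23.7 kcal/mol of electronic energy to distort partner A, the 6.6 kcal/mol of electronic energy to distort partner B and the electronic interaction energy of -19.2 kcal/mol between them add up to the barrier of 11.1 kcal/mol in electronic energy above the separated molecules at B3LYP-D3(BJ)/def2-SVP in the gas phase.

And where does the step end? The computed result for the whole step is a reaction energy of -28.3 kcal/mol at ωB97M-V/def2-TZVP//B3LYP-D3(BJ)/def2-SVP in the gas phase, in electronic energy, between the minima at the two ends of the path.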